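`[H]/N=[C:1]1/[NH:4]C=N[CH2:8]1>>N=[C:1]1[NH2+:4][CH-]N=[CH:8]1` is the first reaction, `[H]/N=[C:5](\N)[O:2][CH:12]=[C:11](C)C>>[H]/N=[C:5](\N)[C:11](C)(C)[CH:12]=[O:2]` the second reaction. If two barriers stand in a certain order and at a certain distance in electronic energy, do they keep that order and that distance once they are told as free energies?

What has to be known about the first reaction before any energy is asked for? The reactant `[H]/N=[C:1]1/[NH:4]C=N[CH2:8]1` is a ring of five atoms: C1, N4, an unlabelled carbon, an unlabelled nitrogen and C8. C1 bears an imine nitrogen outside the ring, joined to it by a double bond and carrying one hydrogen. N4 is a ring nitrogen with one hydrogen, and it stands between C1 and the unlabelled carbon. That carbon holds one hydrogen and a double bond to the unlabelled nitrogen, which in turn is singly bonded to C8. C8 is a methylene carbon, H8 is one of its two hydrogens, and C8 closes the ring back to C1. Both C8 and N4 are direct neighbours of C1.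

Which bonds change? C8-H8 breaks and N4-H8 forms: H8 leaves carbon and ends on nitrogen. And what is there at the end? The product `N=[C:1]1[NH2+:4][CH-]N=[CH:8]1` has the same ring of five and the same imine outside it. N4 now bears two hydrogens and a formal positive charge. The unlabelled carbon next to N4 bears a formal negative charge and is drawn with single bonds to both its ring neighbours. The double bond inside the ring is now drawn between the unlabelled nitrogen and C8, which holds one hydrogen. New at the end is a pair of opposite formal charges on adjacent ring atoms, in a molecule that is neutral overall.

Now the second reaction. It starts from an open chain, `[H]/N=[C:5](\N)[O:2][CH:12]=[C:11](C)C`. C5 carries three groups: an imine nitrogen with one hydrogen, an amino group, and O2. O2 bridges C5 and C12. C12 holds one hydrogen and a double bond to C11, and C11 bears two methyl groups. What changes here? C5-O2 breaks and C5-C11 forms. C12-O2 rises to a double bond, and C11-C12 drops to a single bond. The reacting atoms C5, O2, C12 and C11 form a ring of four atoms at the transition state. In the product `[H]/N=[C:5](\N)[C:11](C)(C)[CH:12]=[O:2]`, C5 still carries its imine and its amino group, and it is bonded to C11, a carbon with four carbon neighbours, two of them methyl groups. C12 and O2 are now an aldehyde group. Every hydrogen stays on the atom that held it at the start.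

Where are the two alike, read off the drawings alone? Each molecule holds a carbon with a doubly bonded imine nitrogen and a further nitrogen on that same carbon. In the first reaction the moving atom H8 passes from C8 to N4, and one atom, C1, lies between these two. In the second reaction the moving atom C5 passes from O2 to C11, and one atom, C12, lies between these two. Where are they unlike? One molecule is a ring and the other a chain; one contains oxygen and methyl groups, the other does not; one product is drawn with formal charges, the other with an aldehyde group and uncharged atoms. One is a hydrogen shift, the other a carbon migration. Of the things to be checked on both drawings, in the first reaction a hydrogen is among the atoms whose bonds form or break, in the second reaction none is; both start from one molecule and end as one.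

Next come the barriers. Each barrier is counted from the minimum at the reactant end of the path; all stand at ωB97M-V/def2-TZVP on geometries from B3LYP-D3(BJ)/def2-SVP in the gas phase. Temperature 298.15 K; zero-point and thermal terms from a frequency calculation at B3LYP-D3(BJ)/def2-SVP. From electronic energy to free energy, the first reaction's barrier in kcal/mol reads 78.5 (electronic energy), 74.3 (zero-point energy added), 74.1 (enthalpy), 74.6 (free energy, harmonic, 1 atm), 74.6 (free energy, low modes after Grimme, 1 M). From electronic energy to free energy, the second reaction's barrier in kcal/mol reads 76.3 (electronic energy), 73.6 (zero-point energy added), 73.4 (enthalpy), 74.5 (free energy, harmonic, 1 atm), 74.0 (free energy, low modes after Grimme, 1 M). From 1 atm to 1 M neither free-energy barrier moves: in each reaction one species becomes one saddle point. The low modes' treatment after Grimme moves the first reaction's barrier by 0.0 and the second's by -0.5 kcal/mol in the last step, apart from the standard state.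

For the hydrogen shift in the ring and the carbon migration in the chain, adding zero-point energy moves the first reaction's barrier by -4.2 and the second reaction's by -2.7 kcal/mol: the first reaction's step is the lower by 1.5 kcal/mol. With C8-H8 listed as breaking and N4-H8 as forming, the frequency calculation counts the stretches: above 2,500 cm-1 the first reaction has five modes in the reactant and four at the saddle point, the second ten and ten; in both the first count equals the number of bonds to hydrogen atoms. Split by frequency for the hydrogen shift and the carbon migration, the modes above 2,500 cm-1 move the first reaction's barrier by -4.2 and the second reaction's by -0.5 kcal/mol: the first reaction's part is the lower by 3.7 kcal/mol; all other modes together move them by 0.0 and -2.2 kcal/mol. With the hydrogen shift placed beside the carbon migration, the zero-point step is the lower where a hydrogen is among the atoms whose bonds form or break, as in 79 of 100 pairs of this kind. The modes above 2,500 cm-1 are the stretches of the bonds to hydrogen; a hydrogen whose bond changes has no such stretch at the saddle point, and its zero-point energy comes off the barrier. The passage of H8 from carbon to nitrogen can be placed among its own kind: among the 624 reactions from one molecule, where a hydrogen goes from carbon to nitrogen, the zero-point step has a median of -3.9 and its first and last tenth at -4.9 and -3.1 kcal/mol: the first reaction's, -4.2 kcal/mol, lies between these two tenths. The carbon migration through its ring of four has a kind of its own too: among the 2,894 reactions from one molecule with no hydrogen among the atoms whose bonds form or break, whose changing bonds close a ring of four, the zero-point step has a median of -1.9 and its first and last tenth at -3.3 and -0.8 kcal/mol: the second reaction's, -2.7 kcal/mol, lies between these two tenths. For the hydrogen shift and the carbon migration, the first reaction's barrier is the higher by 2.2 kcal/mol in electronic energy; in free energy (low modes after Grimme, 1 M) no more than 1.0 kcal/mol lies between the two.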